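The step `C1CCC([C:4](=[CH2:9])[CH2:7][O:6][C:2]#[N:8])C1>>C1CCC([C:4]([CH2:9][N:8]=[C:2]=[O:6])=[CH2:7])C1` has one bond to make and one to break: N8-C9 forms and O6-C7 breaks. The step drawn here, read from left to right, is a [3,3]-sigmatropic rearrangement of an allylic cyanate or thiocyanate to an isocyanate or isothiocyanate. On the left, O6 joins C2 of the cyano group to the methylene C7, and C4 carries the cyclopentane ring and the methylene C9. Reading the two sides against each other, C2-O6 rises to a double bond, C7-C4 rises to a double bond and C4-C9 drops to a single bond, and N8-C2 is drawn triple on the left and double on the right. At the saddle point the reacting atoms form a ring of six atoms. That saddle point and the minima on both sides were optimised at B3LYP-D3(BJ)/def2-SVP in gas phase; each further level is a single point on those geometries. How high is the barrier on these structures? How far does its number differ from one level to the next? And what energy separates the two minima?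

What follows is electronic energy at B3LYP-D3(BJ)/def2-SVP in the gas phase wherever nothing else is named, with each barrier counted from the reactant at its lowest located minimum. The step then has a 15.2 kcal/mol barrier at B3LYP-D3(BJ)/def2-SVP in the gas phase, in electronic energy, above the reactant at its lowest located minimum. Keeping the dispersion term and taking the other basis set, the calculation on those geometries yields a 13.8 kcal/mol barrier at B3LYP-D3(BJ)/6-31G(d)//B3LYP-D3(BJ)/def2-SVP in the gas phase, in electronic energy, above the reactant at its lowest located minimum. Leaving out the dispersion term and returning to the original basis set, the calculation arrives at a 17.0 kcal/mol barrier at B3LYP/def2-SVP//B3LYP-D3(BJ)/def2-SVP in the gas phase, in electronic energy, above the reactant at its lowest located minimum. That uncorrected form on the other basis set brings a 15.6 kcal/mol barrier at B3LYP/6-31G(d)//B3LYP-D3(BJ)/def2-SVP in the gas phase, in electronic energy, above the reactant at its lowest located minimum. A different functional supplies the last two levels. One of them carries a 22.0 kcal/mol barrier at M06-2X/6-311+G(d,p)//B3LYP-D3(BJ)/def2-SVP in the gas phase, in electronic energy, above the reactant at its lowest located minimum. The other, with its second basis set, carries a 22.1 kcal/mol barrier at M06-2X/def2-TZVP//B3LYP-D3(BJ)/def2-SVP in the gas phase, in electronic energy, above the reactant at its lowest located minimum.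

Now the two minima, in the same order of levels. At the geometry's own level the step has a reaction energy of -31.0 kcal/mol at B3LYP-D3(BJ)/def2-SVP in the gas phase, in electronic energy, between the reactant and the product, each at its lowest located minimum, and the level that keeps the dispersion term with the other basis set has a reaction energy of -27.9 kcal/mol at B3LYP-D3(BJ)/6-31G(d)//B3LYP-D3(BJ)/def2-SVP in the gas phase, in electronic energy, between the reactant and the product, each at its lowest located minimum. The two levels that leave out the dispersion term come to a reaction energy of -31.4 kcal/mol at B3LYP/def2-SVP//B3LYP-D3(BJ)/def2-SVP in the gas phase, in electronic energy, between the reactant and the product, each at its lowest located minimum and a reaction energy of -28.3 kcal/mol at B3LYP/6-31G(d)//B3LYP-D3(BJ)/def2-SVP in the gas phase, in electronic energy, between the reactant and the product, each at its lowest located minimum. The two from the different functional come to a reaction energy of -25.9 kcal/mol at M06-2X/6-311+G(d,p)//B3LYP-D3(BJ)/def2-SVP in the gas phase, in electronic energy, between the reactant and the product, each at its lowest located minimum and a reaction energy of -26.2 kcal/mol at M06-2X/def2-TZVP//B3LYP-D3(BJ)/def2-SVP in the gas phase, in electronic energy, between the reactant and the product, each at its lowest located minimum.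

How far, then, does each barrier stand from its value at the geometry's own level? Taking the basis set alone, from B3LYP-D3(BJ)/def2-SVP to B3LYP-D3(BJ)/6-31G(d)//B3LYP-D3(BJ)/def2-SVP the barrier, counted from the reactant at its lowest located minimum, falls by 1.4 kcal/mol; both barriers are in electronic energy in the gas phase. For the dispersion term, at B3LYP-D3(BJ)/def2-SVP, in electronic energy, the D3(BJ) dispersion term lowers the barrier, counted from the reactant at its lowest located minimum, by 1.8 kcal/mol. For the level that leaves out the dispersion term and takes the other basis set, from B3LYP-D3(BJ)/def2-SVP to B3LYP/6-31G(d)//B3LYP-D3(BJ)/def2-SVP the barrier, counted from the reactant at its lowest located minimum, moves by 0.4 kcal/mol, which counts as about the same; both barriers are in electronic energy in the gas phase. For the different functional, from B3LYP-D3(BJ)/def2-SVP to M06-2X/6-311+G(d,p)//B3LYP-D3(BJ)/def2-SVP the barrier, counted from the reactant at its lowest located minimum, rises by 6.8 kcal/mol; both barriers are in electronic energy in the gas phase. With its second basis set, from B3LYP-D3(BJ)/def2-SVP to M06-2X/def2-TZVP//B3LYP-D3(BJ)/def2-SVP the barrier, counted from the reactant at its lowest located minimum, rises by 6.9 kcal/mol; both barriers are in electronic energy in the gas phase.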